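`N#C[C:1]1=[CH:3][CH2:6][S:2](=O)(=O)[CH2:7][CH:8]=[CH:5]1`

Two bonds have to break here, C6-S2 and C7-S2, and you can read both off the reaction as drawn: `N#C[C:1]1=[CH:3][CH2:6][S:2](=O)(=O)[CH2:7][CH:8]=[CH:5]1>>N#C/[C:1]([CH:3]=[CH2:6])=[CH:5]/[CH:8]=[CH2:7].O=[S:2]=O`. As drawn, from left to right, this step is a cheletropic loss of sulfur dioxide from a 2,7-dihydrothiepine 1,1-dioxide to a hexa-1,3,5-triene whose middle double bond is cis along the chain. What does the reactant look like? It is a seven-membered ring in which S2 carries two oxygen atoms and is bonded to the methylene carbons C6 and C7. C6 is joined to C3, and C7 to C8. The two double bonds of the ring are C3-C1 and C5-C8, linked through the single bond C1-C5. The cyano group stands on C1; C3, C5 and C8 each bear one hydrogen. And what is new on the product side? C6-C3, C1-C5 and C8-C7 each rise to a double bond, while C3-C1 and C5-C8 each drop to a single bond. C6 and C7 are now methylene ends of the open chain, and C1 bears the cyano group on the middle double bond. S2 departs with its two oxygen atoms as sulfur dioxide. The geometries come from B3LYP-D3(BJ)/def2-SVP; the barriers, electronic energies in the gas phase, count from the reactant at its lowest located minimum. This step's barrier is 18.5 kcal/mol at B3LYP/def2-SVP and 20.1 kcal/mol at B3LYP-D3(BJ)/def2-SVP: it moves by +1.6 kcal/mol. Eight of ten of the 109 steps of its class computed alike show a move between +0.8 kcal/mol and +1.8 kcal/mol, with a median of +1.6 kcal/mol: this step lies inside that span. To estimate the barrier at B3LYP-D3(BJ)/def2-SVP of a next step computed alike, take its barrier at B3LYP/def2-SVP, add the median of the class and keep 0.8 kcal/mol as allowance; eight of ten or more of the counted steps lay inside. Left as it stands, this step's 18.5 kcal/mol at B3LYP/def2-SVP lies 1.6 kcal/mol from its barrier at B3LYP-D3(BJ)/def2-SVP; adding the median gives 20.1 kcal/mol and leaves 0.0 kcal/mol: within the allowance. This step belongs to the 109 steps counted. This step's barrier is better taken from ωB97M-V/def2-TZVP, which on the same geometries gives 36.9 kcal/mol.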